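What barrier and what reaction energy does the step below have at each of five levels of theory? In the six-membered ring of `O=c1o[c:5](C(F)(F)F)[cH:8][cH:7][cH:4]1`, C5 carries the trifluoromethyl group and is bonded to the ring oxygen, while C4 carries a hydrogen and stands next to the ring carbonyl carbon. C7 and C8 lie between these two atoms, each with one hydrogen. The partner `[CH:2]#[CH:9]` has one hydrogen on each of C2 and C9. As drawn, the step reads `O=c1o[c:5](C(F)(F)F)[cH:8][cH:7][cH:4]1.[CH:2]#[CH:9]>>O=C1O[C@@:5]2(C(F)(F)F)[CH:8]=[CH:7][C@@H:4]1[CH:2]=[CH:9]2`. As drawn, from left to right, this step is a Diels-Alder reaction of a 2-pyrone with an alkyne. Two bonds form, C4-C2 and C5-C9. C4-C7 drops to a single bond, and so does C8-C5. C7-C8 rises to a double bond, and C2-C9 drops from a triple to a double bond.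

The saddle point of this step and the minima on both sides were optimised at B3LYP-D3(BJ)/def2-SVP, and each other level below is a single point on those structures. Two questions are open. How high is the barrier at each level, and what reaction energy comes with it? How far does each barrier lie from the one at the level of the optimisation?

Energies are given in electronic energy at B3LYP-D3(BJ)/def2-SVP in the gas phase and a barrier is counted from the separated molecules, unless something else is named. For the level of the optimisation itself, the calculation finds a 17.8 kcal/mol barrier in electronic energy above the separated molecules at B3LYP-D3(BJ)/def2-SVP in the gas phase. The step as a whole comes out with a reaction energy of -40.0 kcal/mol in electronic energy between the separate, relaxed molecules of the two sides at B3LYP-D3(BJ)/def2-SVP in the gas phase.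

The next two levels keep the functional of the optimisation and change the basis set, beginning with B3LYP-D3(BJ)/6-31G(d). The step here has a 16.7 kcal/mol barrier in electronic energy above the separated molecules at B3LYP-D3(BJ)/6-31G(d)//B3LYP-D3(BJ)/def2-SVP in the gas phase. Beside that barrier stands a reaction energy of -41.3 kcal/mol in electronic energy between the separate, relaxed molecules of the two sides at B3LYP-D3(BJ)/6-31G(d)//B3LYP-D3(BJ)/def2-SVP in the gas phase. From B3LYP-D3(BJ)/def2-SVP to B3LYP-D3(BJ)/6-31G(d)//B3LYP-D3(BJ)/def2-SVP the barrier, counted from the separated molecules, falls by 1.1 kcal/mol; both barriers are in electronic energy in the gas phase.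

Now comes B3LYP-D3(BJ)/def2-TZVP, the other basis set of this series. The step here meets a 21.1 kcal/mol barrier in electronic energy above the separated molecules at B3LYP-D3(BJ)/def2-TZVP//B3LYP-D3(BJ)/def2-SVP in the gas phase. Next to it stands a reaction energy of -33.3 kcal/mol in electronic energy between the separate, relaxed molecules of the two sides at B3LYP-D3(BJ)/def2-TZVP//B3LYP-D3(BJ)/def2-SVP in the gas phase. From B3LYP-D3(BJ)/def2-SVP to B3LYP-D3(BJ)/def2-TZVP//B3LYP-D3(BJ)/def2-SVP the barrier, counted from the separated molecules, rises by 3.3 kcal/mol; both barriers are in electronic energy in the gas phase.

Two further levels remain, each with a functional of its own. The first of them yields a 21.5 kcal/mol barrier in electronic energy above the separated molecules at M06-2X/def2-TZVP//B3LYP-D3(BJ)/def2-SVP in the gas phase. It pairs this with a reaction energy of -38.6 kcal/mol in electronic energy between the separate, relaxed molecules of the two sides at M06-2X/def2-TZVP//B3LYP-D3(BJ)/def2-SVP in the gas phase. From B3LYP-D3(BJ)/def2-SVP to M06-2X/def2-TZVP//B3LYP-D3(BJ)/def2-SVP the barrier, counted from the separated molecules, rises by 3.7 kcal/mol; both barriers are in electronic energy in the gas phase. The second yields a 17.6 kcal/mol barrier in electronic energy above the separated molecules at PBE0-D3(BJ)/def2-TZVP//B3LYP-D3(BJ)/def2-SVP in the gas phase. Its companion for the whole step is a reaction energy of -45.2 kcal/mol in electronic energy between the separate, relaxed molecules of the two sides at PBE0-D3(BJ)/def2-TZVP//B3LYP-D3(BJ)/def2-SVP in the gas phase. From B3LYP-D3(BJ)/def2-SVP to PBE0-D3(BJ)/def2-TZVP//B3LYP-D3(BJ)/def2-SVP the barrier, counted from the separated molecules, moves by 0.2 kcal/mol: the two values count as about the same; both barriers are in electronic energy in the gas phase.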